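Which bonds have to be made and broken in `C1CCC(/[CH:4]=[CH:6]/[CH2:1][N:2]=[N+:3]=[N-:8])C1>>C1CCC([C@@H:4]([N:8]=[N+:3]=[N-:2])[CH:6]=[CH2:1])C1`, and what stands at the reacting atoms?

As drawn, from left to right, this step is a [3,3]-sigmatropic shift of an allylic azide (Winstein rearrangement).

The bond to be made is N8-C4 and the bond to be broken is N2-C1. In the reactant, C1 is a methylene carbon holding the azide through N2, C6 carries one hydrogen, and C4 carries one hydrogen and a cyclopentyl group, with C4 and C6 joined by a trans double bond. N8 is the terminal nitrogen of the azide and bears the formal negative charge. In the product, N8 is the nitrogen bonded to carbon, and the formal negative charge stands on N2, the terminal nitrogen there. C1-C6 rises to a double bond, and C6-C4 drops to a single bond. C1 and C6 then make up a vinyl group on C4. C4 is a stereocentre in the product, drawn with one configuration, and its four different substituents are hydrogen, N8, C6 and the cyclopentyl group.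

The geometries are those optimised in the gas phase, and a solvent model enters by single-point energies on them; each barrier stands above the reactant at its lowest located minimum; the level is B3LYP-D3(BJ)/def2-SVP throughout, and the kind of energy is electronic. From the gas phase to a conductor-like polarizable continuum model of toluene this step's barrier goes from 23.5 kcal/mol to 22.6 kcal/mol, and the shift is -0.9 kcal/mol. Across the 140 steps counted in this class, the median of the shifts is -0.9 kcal/mol, and -1.4 kcal/mol to -0.4 kcal/mol is the span of eight in ten; this step is one of the counted; it lies within that span. As for a further step of this class, its barrier in the gas phase less 0.9 kcal/mol stands for the one in the conductor-like model of toluene; the margin that goes with the estimate is 0.5 kcal/mol (so far does the span reach from its median); that margin is on the change of medium alone; the margin of this class is larger than half of its median shift (0.5 kcal/mol against 0.9 kcal/mol): in eight of ten counted steps the barrier shifts the same way, by -1.4 kcal/mol at one end and -0.4 kcal/mol at the other. Put to this step, the rule gives 23.5 kcal/mol less 0.9 kcal/mol, or 22.6 kcal/mol: to the tenth the barrier computed in the conductor-like model of toluene; the barrier in the gas phase, left as it is, lies 0.9 kcal/mol from the value computed in the conductor-like model of toluene.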